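`CC(C)(C)[C:6]1=[C:9](Cl)[C:7](=O)[C:3](=[O:8])[N:5]1C`

On the bench drawing, the dione carries a methyl group on N5, a tert-butyl group on C6, a chlorine on C9 and carbonyl groups at C3 and C7: `CC(C)(C)[C:6]1=[C:9](Cl)[C:7](=O)[C:3](=[O:8])[N:5]1C>>CC(C)(C)/[C:6](=[N:5]\C)[C:9](Cl)=[C:7]=O.[C-:3]#[O+:8]`. The step drawn here, read from left to right, is a loss of carbon monoxide from a pyrrole-2,3-dione to an imidoylketene. The starting material is a five-membered ring of N5, C3, C7, C9 and C6, with its one carbon-carbon double bond between C6 and C9. The two carbonyl carbons, C3 and C7, are direct neighbours, and C3 is also joined to N5. C3 is the atom that leaves the ring: N5-C3 breaks and C3-C7 breaks, and C3 departs with O8 as carbon monoxide, drawn with a triple bond between the two atoms. The ring is open in the remaining product, a chain running from N5 through C6 and C9 to C7. N5-C6 rises to a double bond. C9-C6 drops to a single bond. C7-C9 rises to a double bond, which gives C7 two double bonds, one to C9 and one to its oxygen. As its zero a barrier has the reactant at its lowest located minimum; barriers are told in electronic energy, at B3LYP-D3(BJ)/def2-SVP; every structure stays as optimised in the gas phase; a solvent model changes the energy alone. For this step the calculation gives a barrier of 55.1 kcal/mol in the gas phase and of 58.1 kcal/mol in a conductor-like polarizable continuum model of toluene; that makes a shift of +3.0 kcal/mol. Across the 245 steps counted in this class, eight of ten shifts lie from +2.1 kcal/mol to +3.2 kcal/mol, around a median of +2.8 kcal/mol; this step belongs to those counted and lies within that span. Turning to a further step of this class, its barrier in the gas phase plus 2.8 kcal/mol stands for the one in the conductor-like model of toluene; the margin on that is 0.7 kcal/mol, the farthest that the span runs from its median; the margin takes up the spread of the shift: how near a continuum model comes to a real solvent is another matter. This step's barrier by the rule is 55.1 kcal/mol plus 2.8 kcal/mol, which is 57.9 kcal/mol, while the conductor-like model of toluene gives 58.1 kcal/mol, and that leaves 0.2 kcal/mol, inside the margin; without the 2.8 kcal/mol of the rule the gap is 3.0 kcal/mol.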